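Start at the reactant end of the path, with each partner drawn on its own: `C=C/[CH:5]=[N+:2](\C)[CH2-:7]` and `[CH:1]#[CH:9]`. In the one partner, C5 carries the vinyl group and is double-bonded to N2, which bears a methyl group and the positive charge. N2 is also bonded to C7, a methylene end with the negative charge. The other partner is simply two carbons, C1 and C9, joined by a triple bond, with one hydrogen on each. Written as one step, the change is `C=C/[CH:5]=[N+:2](\C)[CH2-:7].[CH:1]#[CH:9]>>C=C[C@@H:5]1[N:2](C)[CH2:7][CH:9]=[CH:1]1`.

The step drawn here, read from left to right, is a 1,3-dipolar cycloaddition of an azomethine ylide to an alkyne.

Now the bookkeeping that a synthetic chemist does by eye. Two bonds form, C5-C1 and C7-C9, and both are new carbon-carbon bonds. C5-N2 drops to a single bond. C1-C9, a triple bond on the left, stands as a double bond on the right. The product `C=C[C@H:5]1[CH:1]=[CH:9][CH2:7][N:2]1C` holds a ring of five atoms and carries no formal charges. Going round it, N2 keeps its methyl group, C7 is a ring methylene, C9 and C1 are the alkene carbons, and C5 keeps the vinyl group. C5 now has four different neighbours, namely hydrogen, the vinyl group, N2 and C1, so it is a stereocentre, and the drawing fixes one configuration there.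

That is what the drawing hands over. The energies and the positions of the atoms along the way need numbers. For those numbers, unless the sentence names something else, read every energy as electronic energy at B3LYP-D3(BJ)/def2-SVP in the gas phase and every barrier as measured from the complex of the two partners. As for the bonds, the charges are IAO charges and the bond orders are of Wiberg's kind, in the IAO basis. The path runs in one stage.

Where does the transition state lie? The transition state is reached at 25% of the stretch of the path in which the bonds change. The pairs to watch are C5 with C1 and C7 with C9. 25% of the way along the stretch of the path in which the bonds change, the electronic energy at B3LYP-D3(BJ)/def2-SVP in the gas phase lies 3.6 kcal/mol above the complex of the two partners; C5-C1 measures 2.47 Å (bond order 0.20), C7-C9 measures 2.41 Å (0.24).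

How high is the climb? The calculation gives a barrier that comes to 3.6 kcal/mol above the complex of the two partners, in electronic energy at B3LYP-D3(BJ)/def2-SVP in the gas phase, and beside it stands a barrier that comes to 4.4 kcal/mol above the complex of the two partners, in electronic energy at ωB97M-V/def2-TZVP//B3LYP-D3(BJ)/def2-SVP in the gas phase.

How far have the bond changes come at the transition state? Judged by how far the bond changes have come at the transition state, 20% on average (under 40% early, over 60% late), the transition state is early; the per cent of the stretch says where it lies on the way, which is another measure.

Then back to the two new bonds, C5-C1 and C7-C9. 96% of the way along the stretch of the path in which the bonds change, the electronic energy at B3LYP-D3(BJ)/def2-SVP in the gas phase lies 57.8 kcal/mol below the complex of the two partners; C5-C1 measures 1.69 Å (bond order 0.91), C7-C9 measures 1.57 Å (0.98). From the point at 96% of that stretch the energy has 14.2 kcal/mol yet to fall to the minimum at the product end of the path. The step carries a -72.0 kcal/mol reaction energy between the minima at the two ends of the path, in electronic energy at B3LYP-D3(BJ)/def2-SVP in the gas phase.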